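Start with what sits on the reacting atoms of `C[CH2:1][C@@H:2](O)[CH2:6][CH:9]=[O:8]`: C2 carries a hydroxyl group and one hydrogen, C1 beside it is a methylene carbon bearing a methyl group, C6 is a second methylene carbon, and C9 with O8 is the aldehyde group at the end of the chain. The whole step as drawn is `C[CH2:1][C@@H:2](O)[CH2:6][CH:9]=[O:8]>>C/[CH:1]=[CH:2]\O.[OH:8][CH:9]=[CH2:6]`. What changes in this step is this: a hydrogen-oxygen bond forms, a carbon-carbon bond breaks, a carbon-hydrogen bond breaks, two carbon-carbon single bonds become double bonds and a carbon-oxygen double bond becomes a single bond; the class of this step holds steps that start from one molecule, taken from two public data sets and computed anew, that share one pattern of such changes with it. The class takes in which changing bonds share an atom and leaves out all else in a structure; in size the members go up to 10 non-hydrogen atoms.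

What are you looking at? The reactant is one open chain of five carbons, an alcohol and an aldehyde in the same molecule. Where does the chain part? C2-C6 breaks, and one molecule becomes two. Where does the hydrogen go? C1-H1 breaks and O8-H1 forms, taking H1 from carbon C1 to the aldehyde oxygen. At the saddle point H1, C1, C2, C6, C9 and O8 form a ring of six atoms. And what is new in the products? C1-C2 rises to a double bond in the enol `C/[CH:1]=[CH:2]\O`, where C1 now bears the methyl group and C2 the hydroxyl group, cis as drawn. In the enol `[CH2:6]=[CH:9][OH:8]`, C6-C9 rises to a double bond and C9-O8 drops to a single bond, leaving C6 a methylene end and C9 bearing the new hydroxyl group.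

Both barriers are electronic energies in the gas phase, counted from the minimum at the reactant end of the path, on geometries from B3LYP-D3(BJ)/def2-SVP. From B3LYP-D3(BJ)/def2-SVP to ωB97M-V/def2-TZVP this step's barrier goes from 49.6 kcal/mol to 56.5 kcal/mol: by +6.9 kcal/mol. The 32 steps of its class computed alike show +6.4 kcal/mol in the median for that change, eight of ten between +4.3 kcal/mol and +8.1 kcal/mol: this step lies inside that span. For a next step of this class computed alike, add the class's median to its barrier at B3LYP-D3(BJ)/def2-SVP and allow 2.1 kcal/mol either way for the barrier at ωB97M-V/def2-TZVP: the sum lay that near in eight of ten or more of the steps counted. This step's own barriers, 49.6 kcal/mol at B3LYP-D3(BJ)/def2-SVP and 56.5 kcal/mol at ωB97M-V/def2-TZVP, differ by 6.9 kcal/mol; adding the median gives 56.0 kcal/mol and leaves 0.5 kcal/mol: within the allowance. This step belongs to the 32 steps counted.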